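`c1ccc(O[C:5]2=[CH:3]CCC[C@H:9]2[N:4]=[N+:8]=[N-:2])cc1`

Follow the azide group of this phenoxy-substituted cyclohexene through one reaction step, and state how high the barrier of that step is.

The bond N2-C3 has to form and the bond N4-C9 has to break. The step as drawn is `c1ccc(O[C:5]2=[CH:3]CCC[C@H:9]2[N:4]=[N+:8]=[N-:2])cc1>>c1ccc(O[C:5]2=[CH:9]CCC[C@@H:3]2[N:2]=[N+:8]=[N-:4])cc1`. The step drawn here, read from left to right, is a [3,3]-sigmatropic shift of an allylic azide (Winstein rearrangement). The two sides of this step are mirror images of one molecule, which a drawing without stereo marks does not show: the step is degenerate.

Now read the structures atom by atom. The six-membered ring carries a phenoxy group and an azide group on neighbouring carbons. On the left, C5 bears the phenoxy oxygen and is joined by the ring double bond to C3, while C9 is a saturated ring carbon bound to N4 of the chain N4, N8, N2. On the right, C5 bears the same oxygen, and C3 is the saturated ring carbon, bound to N2 of that chain. C9-C5 rises to a double bond and C5-C3 drops to a single bond. N8 stands in the middle of the chain on both sides with its formal positive charge, and the formal negative charge sits on N2 on the left and on N4 on the right. Three methylene groups link C3 and C9 through the rest of the ring and keep their bonds.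

For what comes now, barriers are counted from the minimum at the reactant end of the path; unless something else is named they are given in electronic energy, in the gas phase, at B3LYP-D3(BJ)/def2-SVP, and the charges are IAO charges and the bond orders are of Wiberg's kind, in the IAO basis.

Follow N4-C9, the bond that has to break, and N2-C3, the bond that has to form. 24% into the stretch of the path in which the bonds change, the electronic energy at B3LYP-D3(BJ)/def2-SVP in the gas phase stands at 19.5 kcal/mol above the minimum at the reactant end of the path; N2-C3 is 2.53 Å long (bond order 0.10), N4-C9 is 1.75 Å long (0.70).

Where does the transition state lie? The transition state comes at 50% of the stretch of the path in which the bonds change. How high is it? The calculation gives the step a 26.0 kcal/mol barrier in electronic energy above the minimum at the reactant end of the path at B3LYP-D3(BJ)/def2-SVP in the gas phase. Beside it stands a 29.1 kcal/mol barrier in electronic energy above the minimum at the reactant end of the path at ωB97M-V/def2-TZVP//B3LYP-D3(BJ)/def2-SVP in the gas phase.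

How far have N4-C9 and N2-C3 come at that saddle point? The two forming and breaking bonds have made 48% of their change in bond order at the transition state, on average: by that measure (under 40% early, over 60% late) it is central; where it lies on the way, in per cent of the stretch, is another measure. Which of the two has come further there? At the transition state, N4-C9 is further along than N2-C3. Do they change together or one after the other? Along the path N4-C9 changes before N2-C3. For the bond that breaks, N4-C9 reaches half of its change at 39% of the stretch of the path in which the bonds change. For the bond that forms, N2-C3 reaches half of its change at 64% of that stretch. In the calculation, along the path the bonds change in one stage.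

On the far side of the saddle point the atoms to look at are N2 and C3, with N4 and C9 beside them. 75% into the stretch of the path in which the bonds change, the electronic energy at B3LYP-D3(BJ)/def2-SVP in the gas phase stands at 20.0 kcal/mol above the minimum at the reactant end of the path; N2-C3 is 1.83 Å long (bond order 0.63), N4-C9 is 2.48 Å long (0.12). At 75% of that stretch the path is not yet at its end: the energy there lies 20.2 kcal/mol above the minimum at the product end of the path. The step has a -0.2 kcal/mol reaction energy in electronic energy between the minima at the two ends of the path at B3LYP-D3(BJ)/def2-SVP in the gas phase.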